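Notes to self on one cycloaddition, read off the drawing before any energy. The diene `CO[C:9]1=[CH:4][CH:7]=[CH:6]C1` is a five-membered ring; its four reacting carbons are C9, C4, C7 and C6, and C9 carries the methoxy group. The other molecule, `[CH2:3]=[C:2](Cl)C=O`, has the C3-C2 double bond, with C3 a plain methylene end and C2 bearing both the chlorine and the aldehyde group. Two bonds form: C9-C3 closes and C6-C2 closes. C9-C4 and C7-C6 each drop to a single bond, C3-C2 drops to a single bond as well, and C4-C7 rises to a double bond. The reacting atoms make a ring of six at the transition state, which is endo with the aldehyde s-cis. The product is the bicycle `CO[C@:9]12[CH:4]=[CH:7][C@H:6](C1)[C@@:2](Cl)(C=O)[CH2:3]2`, where C2 has become a quaternary carbon.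

The forecaster reasoned that the methoxy group on C9 should make the diene a willing donor. It reasoned that chlorine and aldehyde on C2 should leave the alkene ready to accept. It expected that bonding C6 to a carbon that ends up quaternary would add to the barrier, but it thought that the two activating effects should keep that barrier moderate. For the reaction energy, the forecaster argued that trading two pi bonds for two sigma bonds should release much energy, and it expected that the quaternary centre and the bridgehead methoxy group would take a little of that back.

Convention for what comes next: unless something else is named, an energy here is an electronic energy at ωB97M-V/def2-TZVP on geometries from B3LYP-D3(BJ)/def2-SVP in the gas phase, and a barrier is counted from the separated molecules. For this saddle point the calculation finds a 12.6 kcal/mol barrier in electronic energy above the separated molecules at ωB97M-V/def2-TZVP//B3LYP-D3(BJ)/def2-SVP in the gas phase. On the barrier height: the blind forecast of 17.0 kcal/mol for the barrier in electronic energy above the separated molecules at ωB97M-V/def2-TZVP//B3LYP-D3(BJ)/def2-SVP in the gas phase was 4.4 kcal/mol too high. The blind forecast of -33.0 kcal/mol for the reaction energy in electronic energy between the separate, relaxed molecules of the two sides at ωB97M-V/def2-TZVP//B3LYP-D3(BJ)/def2-SVP in the gas phase was 4.7 kcal/mol too low.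

Now the kinds of energy, one after another. Zero-point energy is the vibrational energy that a molecule keeps even in its lowest vibrational state. With it included, the same saddle point has a 14.2 kcal/mol barrier in electronic energy with zero-point energy above the separated molecules at ωB97M-V/def2-TZVP//B3LYP-D3(BJ)/def2-SVP in the gas phase. For enthalpy, going from electronic energy to enthalpy at B3LYP-D3(BJ)/def2-SVP in the gas phase moves the barrier, counted from the separated molecules, by 1.0 kcal/mol, which counts as about the same. For free energy, going from electronic energy to free energy (harmonic, 1 atm) at B3LYP-D3(BJ)/def2-SVP in the gas phase raises the barrier, counted from the separated molecules, by 15.1 kcal/mol. With the low modes treated after Grimme, the result is a 28.1 kcal/mol barrier in free energy (low modes after Grimme, 1 atm) above the separated molecules at ωB97M-V/def2-TZVP//B3LYP-D3(BJ)/def2-SVP in the gas phase. At the other standard state the number to quote is a 26.2 kcal/mol barrier in free energy (low modes after Grimme, 1 M) above the separated molecules at ωB97M-V/def2-TZVP//B3LYP-D3(BJ)/def2-SVP in the gas phase.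

Then the level of theory, geometries untouched: the barrier in electronic energy above the separated molecules in the gas phase, always with the saddle point and the minima on both sides as optimised at B3LYP-D3(BJ)/def2-SVP, comes to 6.7 kcal/mol at B3LYP-D3(BJ)/def2-SVP, 10.7 kcal/mol at B3LYP-D3(BJ)/def2-TZVP, 8.6 kcal/mol at M06-2X/6-31G(d), 12.1 kcal/mol at M06-2X/def2-TZVP and 12.6 kcal/mol at ωB97M-V/def2-TZVP. Against the geometry's own level, in electronic energy in the gas phase, the change from B3LYP-D3(BJ)/def2-SVP to B3LYP-D3(BJ)/def2-TZVP//B3LYP-D3(BJ)/def2-SVP raises the barrier, counted from the separated molecules, by 4.1 kcal/mol. Likewise, in electronic energy in the gas phase, the change from B3LYP-D3(BJ)/def2-SVP to M06-2X/def2-TZVP//B3LYP-D3(BJ)/def2-SVP raises the barrier, counted from the separated molecules, by 5.5 kcal/mol.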